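Question: for the step below, how high is the barrier, and what does each further level of theory give on one set of optimised structures?

The reaction as drawn is `C[C:3]1=[CH:4][CH:2]=[C:13](c2ccncc2)[CH2:5][CH2:1]1.[CH:8]#[CH:9]>>C[c:3]1[cH:4][cH:2][c:13](-c2ccncc2)[cH:5][cH:1]1.[CH2:8]=[CH2:9]`. The first reactant is built on a six-membered carbon ring. In that ring, C5 and C1 are neighbouring methylene carbons, and each carries one of the hydrogens that move: H5 on C5 and H1 on C1. C5 is joined to C13, which bears a pyridine ring through the carbon opposite its nitrogen. C1 is joined to C3, which bears the methyl group. C3-C4 and C2-C13 are drawn double. The second reactant is acetylene, with C8 and C9 joined by a triple bond. H5-C8 and H1-C9 form, while H5-C5 and C1-H1 break, and C8-C9 drops to a double bond. The ring comes out as a benzene ring carrying the methyl group and the pyridine ring, and the partner comes out as ethylene. As drawn, from left to right, this step is a transfer of two hydrogens from a cyclohexadiene to an alkyne, drawn as one step.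

The saddle point and the minima on both sides were optimised at B3LYP-D3(BJ)/def2-SVP, and every further level is a single point on those structures. How high does the saddle point stand at the level of the optimisation, what does the whole path release, and what does each single-point level give?

Throughout, energies are given in electronic energy at B3LYP-D3(BJ)/def2-SVP in the gas phase and a barrier is counted from the complex of the two partners, unless something else is named. For the saddle point, the calculation finds a 26.2 kcal/mol barrier in electronic energy above the complex of the two partners at B3LYP-D3(BJ)/def2-SVP in the gas phase. The path as a whole comes to a -52.4 kcal/mol reaction energy in electronic energy between the minima at the two ends of the path at B3LYP-D3(BJ)/def2-SVP in the gas phase.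

Three of the further levels share one functional and differ in basis set, and they come next. The first of them yields a 30.9 kcal/mol barrier in electronic energy above the complex of the two partners at ωB97X-D/def2-SVP//B3LYP-D3(BJ)/def2-SVP in the gas phase, and the two ends of the path stand apart by a -51.3 kcal/mol reaction energy in electronic energy between the minima at the two ends of the path at ωB97X-D/def2-SVP//B3LYP-D3(BJ)/def2-SVP in the gas phase. Set against the level of the optimisation, going from B3LYP-D3(BJ)/def2-SVP to ωB97X-D/def2-SVP//B3LYP-D3(BJ)/def2-SVP, in electronic energy in the gas phase, raises the barrier, counted from the complex of the two partners, by 4.7 kcal/mol.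

The second of the three yields a 33.7 kcal/mol barrier in electronic energy above the complex of the two partners at ωB97X-D/def2-TZVP//B3LYP-D3(BJ)/def2-SVP in the gas phase. For the whole path it has a -50.1 kcal/mol reaction energy in electronic energy between the minima at the two ends of the path at ωB97X-D/def2-TZVP//B3LYP-D3(BJ)/def2-SVP in the gas phase. Here, going from B3LYP-D3(BJ)/def2-SVP to ωB97X-D/def2-TZVP//B3LYP-D3(BJ)/def2-SVP, in electronic energy in the gas phase, raises the barrier, counted from the complex of the two partners, by 7.5 kcal/mol.

The third yields a 34.1 kcal/mol barrier in electronic energy above the complex of the two partners at ωB97X-D/6-311+G(d,p)//B3LYP-D3(BJ)/def2-SVP in the gas phase. Its figure for the whole path is a -49.2 kcal/mol reaction energy in electronic energy between the minima at the two ends of the path at ωB97X-D/6-311+G(d,p)//B3LYP-D3(BJ)/def2-SVP in the gas phase. In this case, going from B3LYP-D3(BJ)/def2-SVP to ωB97X-D/6-311+G(d,p)//B3LYP-D3(BJ)/def2-SVP, in electronic energy in the gas phase, raises the barrier, counted from the complex of the two partners, by 7.9 kcal/mol.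

The remaining level has a functional and a basis set of its own. On the saddle point it yields a 34.2 kcal/mol barrier in electronic energy above the complex of the two partners at M06-2X/6-31G(d)//B3LYP-D3(BJ)/def2-SVP in the gas phase. For the whole path it has a -49.7 kcal/mol reaction energy in electronic energy between the minima at the two ends of the path at M06-2X/6-31G(d)//B3LYP-D3(BJ)/def2-SVP in the gas phase. Finally, going from B3LYP-D3(BJ)/def2-SVP to M06-2X/6-31G(d)//B3LYP-D3(BJ)/def2-SVP, in electronic energy in the gas phase, raises the barrier, counted from the complex of the two partners, by 8.0 kcal/mol.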